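Let us stand at the board and read what is drawn: `c1ccc([C:6]#[N+:5][CH2-:1])cc1.N#CC[CH:9]=[CH2:2]>>N#CC[C@H:9]1[CH2:1][N:5]=[C:6](c2ccccc2)[CH2:2]1`. On the left, C6 carries the phenyl ring and is joined to N5 by a triple bond. N5 bears the formal positive charge, and next to it sits C1, a methylene carbon with the formal negative charge. So the labelled chain runs C1, N5, C6, with a carbon at each end. In the other partner, C2 and C9 are the two carbons of the double bond. C2 is the terminal methylene, and C9 carries a methylene group that bears the cyano group.

Now the right-hand side. The product carries a five-membered ring with one nitrogen in it. Two bonds form, C6-C2 and C1-C9, and C2-C9 drops to a single bond. The phenyl-bearing C6 is now joined to the methylene C2, and C1 is joined to C9, which keeps its side chain and is drawn as a stereocentre. N5 sits in the ring, doubly bonded to C6, and neither N5 nor C1 bears a formal charge any more. The cyano group and the phenyl ring come through as drawn.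

The step drawn here, read from left to right, is a 1,3-dipolar cycloaddition of a nitrile ylide to an alkene.

We fix our terms for the walk along the path: unless the sentence names something else, read every energy as electronic energy at B3LYP-D3(BJ)/def2-SVP in the gas phase and every barrier as measured from the complex of the two partners. One more convention: by bond order is meant the Wiberg bond order in the IAO basis, by charge the IAO charge.

We put a finger on C6-C2 and on C1-C9 and keep it there. 1% into the stretch of the path in which the bonds change, the electronic energy at B3LYP-D3(BJ)/def2-SVP in the gas phase stands at 6.6 kcal/mol above the complex of the two partners; C6-C2 is 2.76 Å long (bond order 0.05), C1-C9 is 3.12 Å long (0.05).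

Where does the transition state lie? The transition state lies at 42% of the stretch of the path in which the bonds change.

How high is the climb to that saddle point? The calculation gives a barrier of 10.6 kcal/mol above the complex of the two partners, in electronic energy at B3LYP-D3(BJ)/def2-SVP in the gas phase. Beside it stands a barrier of 12.7 kcal/mol above the complex of the two partners, in electronic energy at ωB97M-V/def2-TZVP//B3LYP-D3(BJ)/def2-SVP in the gas phase.

And how far have the bond changes come at that saddle point? Judged by how far the bond changes have come at the transition state, 25% on average (under 40% early, over 60% late), the transition state is early; the per cent of the stretch says where it lies on the way, which is another measure. Along the path the bonds change in one stage.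

Now we go past the transition state and look again at C6-C2 and C1-C9. 75% into the stretch of the path in which the bonds change, the electronic energy at B3LYP-D3(BJ)/def2-SVP in the gas phase stands at 11.2 kcal/mol below the complex of the two partners; C6-C2 is 1.91 Å long (bond order 0.76), C1-C9 is 2.10 Å long (0.73). The path goes on beyond the point at 75% of that stretch: the energy there is still 52.5 kcal/mol above the minimum at the product end of the path. Between the two ends, the calculation finds a reaction energy that comes to -63.7 kcal/mol between the minima at the two ends of the path, in electronic energy at B3LYP-D3(BJ)/def2-SVP in the gas phase. For steps of this kind the more reliable ωB97M-V/def2-TZVP puts the reaction energy about 8 kcal/mol lower than B3LYP-D3(BJ)/def2-SVP does, which would make it about -72 kcal/mol for this step.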